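`Br[C:2]#[N+:7][O-:9].COB(OC)[C:3]#[CH:8]`

Let us put one position on the board and hold everything else still: the group on C2. We try six groups there: bromo, chloro, vinyl, methyl, cyclopropyl and ethyl. Here is the bromo case as drawn: `Br[C:2]#[N+:7][O-:9].COB(OC)[C:3]#[CH:8]>>COB(OC)[c:3]1[o:9][n:7][c:2](Br)[cH:8]1`.

Let us read it from left to right. C2 carries the group and is triple-bonded to N7, which bears the positive charge, and N7 holds O9, which bears the negative charge. The partner is the same molecule in every member, `[CH:8]#[C:3]B(OC)OC`, with boron on C3 and hydrogen on C8. Two bonds form, C2-C8 and O9-C3, and the product is a ring of five atoms with the boron group on C3. At the transition state the reacting atoms form a ring of five atoms in all six members.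

Now, what differs? The varied group stands directly on C2. C2 is a reacting atom: C2-C8 forms there. O9 lies two bonds away from C2, through N7, so the group is one step removed from O9-C3. We can sort the six by the atom bonded to C2. In `[O-:9][N+:7]#[C:2]Br` and `[O-:9][N+:7]#[C:2]Cl` that atom is a halogen, bromine or chlorine. In the other four it is carbon: `C=C[C:2]#[N+:7][O-:9]` has a carbon-carbon double bond next to C2, `CC#[N+][O-]` and `CCC#[N+][O-]` have open chains of one and two carbons, and `[O-][N+]#CC1CC1` has a ring of three carbons.

Two questions go on the board. How high is the climb from the separated molecules in each member, and which other quantity changes along with it?

Before any energy appears, we fix the convention. The setting, unless another is named: electronic energy, ωB97M-V/def2-TZVP//B3LYP-D3(BJ)/def2-SVP, the gas phase, with a barrier measured from the separated molecules. We begin with the two halogen members. The barrier in electronic energy above the separated molecules at ωB97M-V/def2-TZVP//B3LYP-D3(BJ)/def2-SVP in the gas phase for the bromo member, 8.6 kcal/mol, is higher than that for the chloro member, 7.2 kcal/mol. Next we put the vinyl and methyl members side by side: the barrier in electronic energy above the separated molecules at ωB97M-V/def2-TZVP//B3LYP-D3(BJ)/def2-SVP in the gas phase for the vinyl member, 12.3 kcal/mol, and that for the methyl member, 11.7 kcal/mol, are about the same. Then come the cyclopropyl and ethyl members: the barrier in electronic energy above the separated molecules at ωB97M-V/def2-TZVP//B3LYP-D3(BJ)/def2-SVP in the gas phase for the cyclopropyl member, 10.5 kcal/mol, and that for the ethyl member, 11.2 kcal/mol, are about the same. Over all six, the spread comes out as a range of 5.1 kcal/mol between the lowest and the highest value of the barrier in electronic energy above the separated molecules at ωB97M-V/def2-TZVP//B3LYP-D3(BJ)/def2-SVP in the gas phase in the series.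

Let us take one quantity at a time, starting with the whole step from the separate molecules to the ring. In rising order of the reaction energy in electronic energy between the separate, relaxed molecules of the two sides at ωB97M-V/def2-TZVP//B3LYP-D3(BJ)/def2-SVP in the gas phase: the chloro member, -91.5 kcal/mol; the bromo member, -88.6 kcal/mol; the cyclopropyl member, -80.8 kcal/mol, and the vinyl member, -80.8 kcal/mol, and the methyl member, -80.1 kcal/mol, and the ethyl member, -79.9 kcal/mol, about the same. Does the reaction energy go along with the barrier here?

Among the six members, in every pair that differs in both, the lower barrier in electronic energy above the separated molecules at ωB97M-V/def2-TZVP//B3LYP-D3(BJ)/def2-SVP in the gas phase goes with the lower reaction energy between the separate, relaxed molecules of the two sides; in three further pairs the barrier differs though the reaction energy does not.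

Next we look at the saddle point itself, at the C2-C8 distance. In rising order of the length of C2-C8 at the transition state: the cyclopropyl member, 2.14 Å, and the ethyl member, 2.14 Å, and the methyl member, 2.14 Å, and the vinyl member, 2.15 Å, about the same; the bromo member, 2.21 Å, and the chloro member, 2.23 Å, about the same. And does this distance go along with the barrier?

Among the six members, in every pair that differs in both, the lower barrier in electronic energy above the separated molecules at ωB97M-V/def2-TZVP//B3LYP-D3(BJ)/def2-SVP in the gas phase goes with the longer C2-C8 distance at the transition state; in four further pairs the barrier differs though that distance does not.

The other new bond is O9-C3, and the optimised structures carry an O9-C3 distance of 2.57 Å at the transition state of the chloro member and an O9-C3 distance of 2.51 Å at the transition state of the cyclopropyl member.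

Bond orders come next on the board, and bond orders are Wiberg bond orders in the IAO basis, at B3LYP-D3(BJ)/def2-SVP. How far have the two new bonds come at the saddle point? For one halogen member and one carbon member, on average the two forming bonds stand at 15% of their change in bond order at the transition state of the chloro member, and on average the two forming bonds stand at 19% of their change in bond order at the transition state of the ethyl member. Over the whole series, the transition state is early in all six members.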